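One bond has to be made and one broken in `CCC/[CH:9]=[CH:6]/[CH2:8][SiH2:2]C>>CCC[C@@H:9]([CH:6]=[CH2:8])[SiH2:2]C`. Si2-C9 forms. Si2-C8 breaks. Between those two carbons, C6-C9 drops to a single bond and C8-C6 rises to a double bond. The silicon keeps its methyl group and its two hydrogens, and C9 keeps its propyl chain. As drawn, from left to right, this step is a 1,3-silyl shift of an allylsilane.

What has to be known before one number can stand for this step? A saddle point lies between reactant and product, and its height can be quoted in several ways. Which energy is meant, counted from which minimum, and computed by which method? Does the height move when the kind of energy changes? Does it move when the method changes on the same geometries? And where does the step end, measured from where it began?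

The terms of any height come first: energies are given in electronic energy at ωB97M-V/def2-TZVP//B3LYP-D3(BJ)/def2-SVP in the gas phase, unless something else is named, and a barrier is counted from the reactant at its lowest located minimum. For the passage of silicon from C8 to C9, the calculation gives a barrier of 50.3 kcal/mol in electronic energy above the reactant at its lowest located minimum at ωB97M-V/def2-TZVP//B3LYP-D3(BJ)/def2-SVP in the gas phase.

That figure holds the bare electronic energy alone. What happens once vibration enters? The zero-point term leaves the step with a barrier of 49.1 kcal/mol in electronic energy with zero-point energy above the reactant at its lowest located minimum at ωB97M-V/def2-TZVP//B3LYP-D3(BJ)/def2-SVP in the gas phase. And with thermal terms? Enthalpy gives the step a barrier of 48.7 kcal/mol in enthalpy above the reactant at its lowest located minimum at ωB97M-V/def2-TZVP//B3LYP-D3(BJ)/def2-SVP in the gas phase.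

The free energy of activation is the free-energy difference between the transition state and the reactant from which the step starts. Two choices remain open in that quantity: how the low modes are handled, and which standard state applies. The plain harmonic treatment yields a barrier of 50.4 kcal/mol in free energy (harmonic, 1 atm) above the reactant at its lowest located minimum at ωB97M-V/def2-TZVP//B3LYP-D3(BJ)/def2-SVP in the gas phase. A change of standard state yields a barrier of 50.4 kcal/mol in free energy (harmonic, 1 M) above the reactant at its lowest located minimum at ωB97M-V/def2-TZVP//B3LYP-D3(BJ)/def2-SVP in the gas phase. What of the low modes? Their treatment after Grimme yields a barrier of 49.7 kcal/mol in free energy (low modes after Grimme, 1 atm) above the reactant at its lowest located minimum at ωB97M-V/def2-TZVP//B3LYP-D3(BJ)/def2-SVP in the gas phase. The same treatment at the other standard state yields a barrier of 49.7 kcal/mol in free energy (low modes after Grimme, 1 M) above the reactant at its lowest located minimum at ωB97M-V/def2-TZVP//B3LYP-D3(BJ)/def2-SVP in the gas phase.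

The method itself still has to be tested, with the geometries held fixed. Side by side, the barrier in electronic energy above the reactant at its lowest located minimum in the gas phase, always with the saddle point and the minima on both sides as optimised at B3LYP-D3(BJ)/def2-SVP, comes to 52.5 kcal/mol at B3LYP-D3(BJ)/def2-SVP, 51.1 kcal/mol at B3LYP-D3(BJ)/def2-TZVP, 49.0 kcal/mol at M06-2X/def2-TZVP, 49.8 kcal/mol at PBE0-D3(BJ)/def2-SVP and 50.3 kcal/mol at ωB97M-V/def2-TZVP. Each of these can also be set against the method that produced the geometries. Start with the basis set: going from B3LYP-D3(BJ)/def2-SVP to B3LYP-D3(BJ)/def2-TZVP//B3LYP-D3(BJ)/def2-SVP, in electronic energy in the gas phase, lowers the barrier, counted from the reactant at its lowest located minimum, by 1.4 kcal/mol. Change the functional and keep the basis: going from B3LYP-D3(BJ)/def2-SVP to PBE0-D3(BJ)/def2-SVP//B3LYP-D3(BJ)/def2-SVP, in electronic energy in the gas phase, lowers the barrier, counted from the reactant at its lowest located minimum, by 2.7 kcal/mol. Change both: going from B3LYP-D3(BJ)/def2-SVP to M06-2X/def2-TZVP//B3LYP-D3(BJ)/def2-SVP, in electronic energy in the gas phase, lowers the barrier, counted from the reactant at its lowest located minimum, by 3.5 kcal/mol.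

One question remains: where does the step lead? The step has a reaction energy of 4.2 kcal/mol in electronic energy between the minima at the two ends of the path at B3LYP-D3(BJ)/def2-SVP in the gas phase. It also has a reaction energy of 3.8 kcal/mol in electronic energy between the minima at the two ends of the path at ωB97M-V/def2-TZVP//B3LYP-D3(BJ)/def2-SVP in the gas phase.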